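Which groups sit on the reacting atoms? The reactant `C[C:3](C)([OH:8])[C:2](C)(O)[C:1]#N` has two neighbouring carbons, C2 and C3, each bonded to four non-hydrogen atoms. C2 carries a methyl group, a hydroxyl group and the cyano group, whose carbon is C1. C3 carries two methyl groups and a second hydroxyl group, whose oxygen is O8.

What does this one molecule become? It splits into two molecules: `C[C:2](O)([C:1]#N)[C:3](C)(C)[OH:8]>>C[C:2](O)=[C:3](C)C.N#[C:1][OH:8]`

What changes in this step is this: a carbon-oxygen bond forms, a carbon-carbon bond breaks, a carbon-oxygen bond breaks and a carbon-carbon single bond becomes a double bond; the class of this step holds steps that start from one molecule, taken from two public data sets and computed anew, that share one pattern of such changes with it. For the class it counts which bonds change and which of them share an atom, nothing else in the molecule; no member has more than 10 non-hydrogen atoms.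

Which labelled atoms change partners? O8 is bonded to C3 in the reactant and to C1 in the product, so the C3-O8 bond breaks and the O8-C1 bond forms. The C2-C1 bond breaks in the same step, and C2-C3 rises to a double bond. At the saddle point, C1, C2, C3 and O8 make up a ring of four atoms.

What is new in the products? One is the enol `C[C:3](C)=[C:2](C)O`, in which C2 now bears a methyl group and a hydroxyl group across the double bond from C3 with its two methyl groups. The other is cyanic acid `N#[C:1][OH:8]`, in which C1 now bears O8 and the cyano nitrogen.

Geometries from B3LYP-D3(BJ)/def2-SVP; on them electronic energies in the gas phase, barriers from the minimum at the reactant end of the path. The barrier of this step: 66.2 kcal/mol at B3LYP-D3(BJ)/def2-SVP; 72.6 kcal/mol at ωB97M-V/def2-TZVP; the move, +6.4 kcal/mol. Over 343 steps of the class, computed alike, that change has a median of +3.6 kcal/mol; its middle eight tenths run from +0.9 kcal/mol to +6.6 kcal/mol: this step lies inside that span. The barrier at ωB97M-V/def2-TZVP of a next step computed alike is estimated by its barrier at B3LYP-D3(BJ)/def2-SVP with the class's median added, give or take 3.0 kcal/mol: of the steps counted, eight of ten or more bear that out. With nothing added this step's barrier at B3LYP-D3(BJ)/def2-SVP lies 6.4 kcal/mol from the one at ωB97M-V/def2-TZVP; the class's median brings it to 69.8 kcal/mol, which is 2.8 kcal/mol off: within the allowance. This step is itself among the 343 steps counted.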